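`[CH2:7]=[S+:6][O-:9].FC(F)(F)[C:1]#[CH:5]`

What, among the things we can read at the transition state, moves with the barrier when we change the two groups on C7? Let us put the reaction on the board and work our way towards that question slowly.

We start with the plainest case, `[CH2:7]=[S+:6][O-:9].FC(F)(F)[C:1]#[CH:5]>>FC(F)(F)[C:1]1=[CH:5][O:9][S:6][CH2:7]1`. On the left we have three atoms in a row, C7, S6 and O9, with a double bond between C7 and S6, a formal positive charge on S6 and a formal negative charge on O9. On the right we have two atoms, C1 and C5, joined by a triple bond, with a trifluoromethyl group on C1 and a hydrogen on C5. Now we connect the ends of the two pieces. C7-C1 forms, and O9-C5 forms in the same step. C7-S6 drops to a single bond. C1-C5, drawn as a triple bond in `[CH:5]#[C:1]C(F)(F)F`, is drawn as a double bond in the product `FC(F)(F)[C:1]1=[CH:5][O:9][S:6][CH2:7]1`. The reacting atoms make a ring of five atoms, running C7, S6, O9, C5, C1 and back to C7. All four members share this ring, these bond changes and this same partner with its trifluoromethyl group.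

So what differs? Only the pair of groups on C7. In `[CH2:7]=[S+:6][O-:9]` that atom carries two hydrogens and is a methylene end. In `[O-:9][S+:6]=[C:7](C1CC1)C1CC1` it carries two cyclopropyl groups, each attached through a carbon of a three-membered ring. In `COC[C:7](COC)=[S+:6][O-:9]` each of the two arms is a methylene followed by an oxygen and a methyl group. In `N#CC[C:7](CC#N)=[S+:6][O-:9]` each arm is a methylene followed by a cyano group. The change therefore sits directly on a reacting atom, and S6, O9, C1 and C5 carry the same substituents throughout. We can sort the members as drawn. The hydrogen and cyclopropyl members have no methylene linker on C7, while the methoxymethyl and cyanomethyl members both have one in each arm. In every product, as in `FC(F)(F)[C:1]1=[CH:5][O:9][S:6][C:7]1(C1CC1)C1CC1`, C7 has become a ring atom with four single bonds, and it still holds its pair of groups.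

That gives us a list of open questions. How high is the climb for each member? Does the reaction energy move with it? Do the distances at the saddle point? Does the charge on C7?

Before any energy goes on the board, we fix the convention: the level is ωB97M-V/def2-TZVP//B3LYP-D3(BJ)/def2-SVP in the gas phase and the energies are given in electronic energy, unless something else is named; a barrier is counted from the separated molecules. We begin with the hydrogen and cyclopropyl members, where the barrier in electronic energy above the separated molecules at ωB97M-V/def2-TZVP//B3LYP-D3(BJ)/def2-SVP in the gas phase for the hydrogen member, 17.8 kcal/mol, and that for the cyclopropyl member, 18.7 kcal/mol, are about the same. The two members with the linker come next, and in the calculation the barrier in electronic energy above the separated molecules at ωB97M-V/def2-TZVP//B3LYP-D3(BJ)/def2-SVP in the gas phase for the cyanomethyl member, 19.2 kcal/mol, is higher than that for the methoxymethyl member, 16.0 kcal/mol. Across all four we note a range of 3.2 kcal/mol between the lowest and the highest value of the barrier in electronic energy above the separated molecules at ωB97M-V/def2-TZVP//B3LYP-D3(BJ)/def2-SVP in the gas phase in the series. Beside that we write a range of 3.9 kcal/mol between the lowest and the highest value of the barrier in electronic energy above the separated molecules at B3LYP-D3(BJ)/def2-SVP in the gas phase in the series.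

Now we can try the candidates one at a time, starting with the overall energy change of the step. Does the reaction energy change from member to member along with the barrier? In the calculation, in rising order of the reaction energy in electronic energy between the separate, relaxed molecules of the two sides at ωB97M-V/def2-TZVP//B3LYP-D3(BJ)/def2-SVP in the gas phase: the methoxymethyl member, -61.3 kcal/mol; the hydrogen member, -60.1 kcal/mol, and the cyanomethyl member, -59.6 kcal/mol, about the same; the cyclopropyl member, -55.8 kcal/mol.

Next we go to the saddle point and put a ruler on the two forming bonds. In the optimised structures, for the bond to oxygen, in rising order of the length of O9-C5 at the transition state: the cyclopropyl member, 1.90 Å; the methoxymethyl member, 2.01 Å; the cyanomethyl member, 2.05 Å; the hydrogen member, 2.14 Å. For the carbon-carbon bond, in rising order of the length of C7-C1 at the transition state: the hydrogen member, 2.24 Å; the cyanomethyl member, 2.35 Å; the methoxymethyl member, 2.40 Å; the cyclopropyl member, 2.53 Å. Does the C7-C1 distance at the transition state go along with the barrier?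

Among the four members, in two of the four pairs that differ in both, the lower barrier in electronic energy above the separated molecules at ωB97M-V/def2-TZVP//B3LYP-D3(BJ)/def2-SVP in the gas phase goes with the shorter C7-C1 distance at the transition state, in the other two with the longer: the two do not go one way together.

We turn to bond orders and charges, where the bond orders are of Wiberg's kind, in the IAO basis and the charges are IAO charges, at B3LYP-D3(BJ)/def2-SVP. With that on the board, we can ask how evenly the two new bonds are being made. In rising order of the synchronicity at the transition state: the cyclopropyl member, 0.75; the hydrogen member, 0.91, and the methoxymethyl member, 0.91, about the same; the cyanomethyl member, 0.98. Two members get a line of their own. At the transition state of the cyanomethyl member, O9-C5 and C7-C1 are about equally far along, and at the transition state of the methoxymethyl member, O9-C5 and C7-C1 are about equally far along.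

Where does the whole event stand along the path? The calculation has it that the transition state is early in all four members. In bond order, on average the two forming bonds stand at 29% of their change in bond order at the transition state of the hydrogen member, and on average the two forming bonds stand at 29% of their change in bond order at the transition state of the cyclopropyl member. For the linker pair, on average the two forming bonds stand at 28% of their change in bond order at the transition state of the methoxymethyl member, and on average the two forming bonds stand at 29% of their change in bond order at the transition state of the cyanomethyl member.

That leaves the atom we actually changed. C7 holds the varied groups, it has a double bond to S6 as drawn, and it is one end of the new carbon-carbon bond. What charge does it carry at the saddle point? Computed, in rising order of the charge on C7 at the transition state: the hydrogen member, -0.44 e; the methoxymethyl member, -0.14 e; the cyanomethyl member, -0.11 e; the cyclopropyl member, -0.06 e. Does the charge on C7 at the transition state go along with the barrier?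

Among the four members, in three of the four pairs that differ in both, the lower barrier in electronic energy above the separated molecules at ωB97M-V/def2-TZVP//B3LYP-D3(BJ)/def2-SVP in the gas phase goes with the more negative charge on C7 at the transition state, in the other one with the less negative.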